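In the reaction `CC(C)O[C@H:4]1[CH:9]=[C:5](C)[O:7]1>>CC(C)O/[CH:4]=[CH:9]/[C:5](C)=[O:7]`, an isopropoxy group sits on C4 through its oxygen, a methyl group sits on C5, and C4 and C9 each carry one hydrogen. As drawn, from left to right, this step is a four-electron ring opening of a 2H-oxete. The reactant is a four-membered ring of C4, C9, C5 and O7, drawn with one double bond, between C5 and C9. O7 is the ring oxygen and joins C5 to C4. C4 is bonded to two oxygens, O7 in the ring and the isopropoxy oxygen outside it, and it is the single stereocentre of the molecule, drawn with a defined configuration. C5 bears O7, the methyl group and its double bond to C9, so the ring oxygen stands on an alkene carbon at one end and on a saturated carbon at the other. Four bonds between these labelled atoms change, and each of these atom pairs is already joined in the reactant. O7-C4 breaks, and that is the bond at which the ring opens. C5-C9 drops to a single bond. C9-C4 rises to a double bond. O7-C5 rises to a double bond. The isopropoxy group, the methyl group and the hydrogens stay on the atoms that carried them. The product is an open chain with a carbonyl group at C5, which keeps its methyl group, and a new double bond C9-C4, on which C4 bears the isopropoxy group and one hydrogen; as drawn, the isopropoxy group and C5 stand trans across that double bond. Geometries from B3LYP-D3(BJ)/def2-SVP; on them electronic energies in the gas phase, barriers from the reactant at its lowest located minimum. -2.1 kcal/mol: by so much this step's barrier moves from B3LYP-D3(BJ)/def2-SVP, 10.0 kcal/mol, to B3LYP-D3(BJ)/def2-TZVP, 7.9 kcal/mol. Its class, 206 steps computed alike, has a median of -1.8 kcal/mol for that change, with eight of ten from -2.4 kcal/mol to -1.3 kcal/mol: this step lies inside that span. In eight of ten or more of these steps the class's median, added to the barrier at B3LYP-D3(BJ)/def2-SVP, gave the barrier at B3LYP-D3(BJ)/def2-TZVP to within 0.6 kcal/mol: on a next step of the class computed alike allow for that much. This step's own sum, 8.2 kcal/mol, misses its barrier at B3LYP-D3(BJ)/def2-TZVP by 0.3 kcal/mol: within the allowance.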